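Which bonds have to be made and broken, atom by atom, in this step: `CCC[C@@H:3](C)[C:5](=O)[CH:1]=[N+:6]=[N-:8]>>CCC[C@@H:3](C)[CH:1]=[C:5]=O.[N:6]#[N:8]`?

The step drawn here, read from left to right, is a Wolff rearrangement.

One bond forms and two break. The new bond is C3-C1. The bonds that are gone are C3-C5 and C1-N6, the latter drawn double on the left. That left side is one molecule, a diazo ketone. Its carbonyl carbon C5 bears the oxygen and is joined to both C3 and C1. C1 carries one hydrogen and the diazo group, in which N6 bears the formal positive charge and N8 the formal negative charge, with a double bond between them. C3 is a stereocentre that carries one hydrogen, a methyl group and a propyl group. The right side is two molecules. One is a ketene, in which C3 has passed from C5 to C1. In that ketene C5-C1 rises to a double bond, and C5 stands between C1 and the oxygen, doubly bonded to each. The other molecule is dinitrogen, with N6 and N8 joined by a triple bond and neither atom bearing a formal charge.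

The comparison is of electronic energies in the gas phase; by reaction energy is meant the difference between the separate, relaxed molecules of the two sides; the two levels differ in how the energy is computed, not in the structures: the geometries are those of B3LYP-D3(BJ)/def2-SVP. For this step the calculation gives a reaction energy of -21.5 kcal/mol at B3LYP-D3(BJ)/def2-SVP and of -27.1 kcal/mol at B3LYP-D3(BJ)/def2-TZVP; that is a shift of -5.6 kcal/mol. For this class (110 counted steps), the median shift is -5.9 kcal/mol, with eight of ten between -6.4 kcal/mol and -5.3 kcal/mol; among those counted, this step lies inside that span. On a further step of the class, its reaction energy at B3LYP-D3(BJ)/def2-SVP less 5.9 kcal/mol stands for the one at B3LYP-D3(BJ)/def2-TZVP, give or take 0.6 kcal/mol (how far that span reaches from its median); that margin is on the change of level alone. Applied to this step, the rule turns -21.5 kcal/mol into -27.4 kcal/mol (less 5.9 kcal/mol), against -27.1 kcal/mol at B3LYP-D3(BJ)/def2-TZVP, a gap of 0.3 kcal/mol, inside the margin.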